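`c1ccc(C[C:7](/[CH:4]=[CH:3]\[CH:6]=[CH2:5])=[CH2:8])cc1>>c1ccc(C[C:7]2=[CH:4][CH:3]=[CH:6][CH2:5][CH2:8]2)cc1`

`c1ccc(O[C:7](/[CH:4]=[CH:3]\[CH:6]=[CH2:5])=[CH2:8])cc1>>c1ccc(O[C:7]2=[CH:4][CH:3]=[CH:6][CH2:5][CH2:8]2)cc1`

One class holds both reactions shown: taken from left to right as drawn, either one is a 6 pi electrocyclic ring closure.

The benzyl member and the phenoxy member both have on the left-hand side an open chain of three double bonds in a row, and on the right-hand side a six-membered ring with two double bonds. C5 and C8 are the two ends of the chain. The right-hand side has a new single bond between them: C5-C8 closes the ring. C3-C6 rises to a double bond, and C4-C7 rises to a double bond as well. The double bonds C5-C6, C3-C4 and C7-C8 of the left-hand side are gone: each drops to a single bond. The one change from member to member is the group on C7. In the benzyl member, a methylene carbon joins C7 to the phenyl ring. In the phenoxy member, an oxygen joins C7 to the phenyl ring. On the left-hand side, the group stands on C7, an atom of the C7-C8 double bond and next to C8, one end of the new bond. On the right-hand side, it stands on the same atom, now a ring carbon double-bonded to C4 and single-bonded to C8.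

What is compared throughout is the electronic reaction energy in the gas phase; structures are not part of the comparison: reactants and products are those optimised at B3LYP-D3(BJ)/def2-SVP for both levels; lower means further towards the negative; at 1.0 kcal/mol or less apart, two reaction energies are too close to call; for both members the reaction energy is taken between the reactant and the product, each at its lowest located minimum, right-hand side less left-hand side.

The benzyl member has a reaction energy of -20.1 kcal/mol at B3LYP/def2-SVP, the phenoxy member one of -17.8 kcal/mol, so that the benzyl member lies 2.3 kcal/mol lower.

At B3LYP-D3(BJ)/def2-SVP, -21.4 kcal/mol is computed as the reaction energy of the benzyl member, -19.0 kcal/mol as that of the phenoxy member: a difference of 2.4 kcal/mol, and the benzyl member lies lower.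

On paper, the phenoxy member's reaction forwards and the benzyl member's backwards add up to an exchange, whose energy is the phenoxy member's reaction energy less the benzyl member's.

The shifts from B3LYP/def2-SVP to B3LYP-D3(BJ)/def2-SVP are -1.3 kcal/mol (the benzyl member) and -1.2 kcal/mol (the phenoxy member): the difference goes from +2.3 kcal/mol to +2.4 kcal/mol, a change of 0.1 kcal/mol.

From 88 reactions of this class 108 pairs were formed and counted: 0.4 kcal/mol is the median size of a difference's change, 1.0 kcal/mol that of a reaction energy's shift; in eight pairs out of ten the change is 1.0 kcal/mol or less; a lower member can be named at B3LYP/def2-SVP in 78 pairs: at B3LYP-D3(BJ)/def2-SVP the same member is lower in 75, the other in none, and the call is too close in 3; this pair was itself counted.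

For one more pair from the class, the difference at B3LYP/def2-SVP is kept as the estimate at B3LYP-D3(BJ)/def2-SVP, with 1.0 kcal/mol either way covering eight cases out of ten; of the 78 ranked pairs the ranking survives in 75; one reaction energy alone shifts by 1.0 kcal/mol in the median, at least double the 0.4 kcal/mol of a difference; the accuracy of either level is not what these counts test.

For this pair the rule is off by 0.1 kcal/mol, a miss within the 1.0 kcal/mol that covers eight pairs in ten; and the benzyl member keeps the lower reaction energy from B3LYP/def2-SVP to B3LYP-D3(BJ)/def2-SVP.

How often such an estimate holds was counted on some computed cases of the class; for further cases it may hold less often.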